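The substrate `COC(=O)[CH2:1][C:9]1([N+:8](=[O:5])[O-:4])CCC1` offers two neighbouring carbons for discussion. C9 bears the nitro group through N8, belongs to the ring and carries no hydrogen of its own. C1, joined to C9, is a methylene carbon that also bears the methyl ester group, and H1 is one of its two hydrogens. The ring itself has four carbon atoms. The nitro group presents O4 and O5 on N8.

The step under discussion is `COC(=O)[CH2:1][C:9]1([N+:8](=[O:5])[O-:4])CCC1>>COC(=O)[CH:1]=[C:9]1CCC1.[N:8](=[O:5])[OH:4]`. As drawn, from left to right, this step is a five-centre loss of nitrous acid from a nitroalkane.

The drawn structures fix the bookkeeping. H1-C1 and C9-N8 break, H1-O4 forms, and C1-C9 rises to a double bond, so that H1 passes from carbon to oxygen while the nitrogen unit departs from the ring. What the drawing leaves open is a set of separate questions. Do these changes occur in a single event, or through some intermediate? How far has each bond come at the saddle point, and where does that point lie between reactant and product? How high is it, and where does the step end?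

The saddle point shows lengths of 1.23 Å for H1-O4 and 1.40 Å for H1-C1 and 2.15 Å for C9-N8 at the transition state. Against these stand an H1-C1 distance of 1.10 Å at the reactant end of the path and a C9-N8 distance of 1.52 Å, while the product has an H1-O4 distance of 0.98 Å at the product end of the path. The transition state is s-cis, with the oxygen of the non-reacting carbonyl group on C1 on the same side of its bond to C1 as the forming double bond C1-C9.

Distances alone give no common scale for three different bonds, and bond orders supply one. Charges are IAO charges and bond orders are Wiberg bond orders in the IAO basis, at B3LYP-D3(BJ)/def2-SVP. The bond order of H1-C1 at the transition state, 0.38, is larger than that of C9-N8, 0.27. Measured as progress, H1-C1 has covered 61% of the way to its product bond order at the transition state, C9-N8 has covered 68% of the way to its product bond order, and H1-O4 has covered 56% of the way to its product bond order. The three forming and breaking bonds have made 61% of their change in bond order on average, and this is a late transition state. The calculation assigns the step a synchronicity of 0.95 at the transition state. Along the path the bonds change in one stage, and along the path H1-C1 and H1-O4 change together.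

Bonds other than those that form or break also take part: the optimised structure has a C1-C9 bond order of 1.31 at the transition state, with an N8-O4 bond order of 1.32 and an N8-O5 bond order of 1.69 in the nitro unit.

What do the atoms at the two ends of this reorganisation carry? H1 has a charge of 0.16 e on H1 at the reactant end of the path and a charge of 0.30 e on H1 at the transition state. N8 has a charge of 0.55 e on N8 at the reactant end of the path and a charge of 0.31 e on N8 at the transition state.

The energies remain to be stated. Here the level is B3LYP-D3(BJ)/def2-TZVP//B3LYP-D3(BJ)/def2-SVP in the gas phase, energies are told in free energy (harmonic, 1 M) and a barrier is measured from the reactant at its lowest located minimum, save where something else is named. For the ascent to the saddle point, the calculation gives a barrier that comes to 34.0 kcal/mol in free energy (harmonic, 1 M) above the reactant at its lowest located minimum at B3LYP-D3(BJ)/def2-TZVP//B3LYP-D3(BJ)/def2-SVP in the gas phase. The step closes with a reaction energy of 3.5 kcal/mol in free energy (harmonic, 1 M) between the separate, relaxed molecules of the two sides at B3LYP-D3(BJ)/def2-TZVP//B3LYP-D3(BJ)/def2-SVP in the gas phase.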